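Two bonds have to form and two have to break in this step, `C[c:6]1nc[cH:1][n:2][n:3]1.C1CC1[C:8]#[CH:7]>>C[c:6]1nc[cH:1][cH:7][c:8]1C1CC1.[N:2]#[N:3]`: C6-C8 and C1-C7 are the new bonds, while C6-N3 and N2-C1 are lost. Read the ring of the left-hand molecule atom by atom. It has six members, three of them nitrogen, and C6 bears the methyl group. N2 and N3 are bonded to each other, and C1 carries a hydrogen. The other partner is an alkyne: C7 carries a hydrogen and C8 the cyclopropyl group. In the product, C6 is joined to C8 and C1 to C7, so the two alkyne carbons stand in the ring where N2 and N3 stood. That ring again has six members, one of them nitrogen, and N2 and N3 leave as dinitrogen.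

What kind of step is this, and what lies beyond its saddle point?

As drawn, from left to right, this step is a Diels-Alder reaction of a triazine or pyridazine with an alkyne in which dinitrogen leaves in the same kinetic step. From the saddle point the path followed at this level leads down to the aromatic ring and dinitrogen and passes the bicyclic adduct's geometry without stopping at a minimum.

Where do the structures come from? The saddle point and the minima on both sides were optimised at B3LYP-D3(BJ)/def2-SVP, and every other level named here is a single point on those geometries. For the energies, energies are given in electronic energy at B3LYP-D3(BJ)/def2-SVP in the gas phase and a barrier is counted from the separated molecules, unless something else is named.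

What does each change of level do to the barrier? Start with the basis set: from B3LYP-D3(BJ)/def2-SVP to B3LYP-D3(BJ)/def2-TZVP//B3LYP-D3(BJ)/def2-SVP the barrier, counted from the separated molecules, rises by 3.2 kcal/mol; both barriers are in electronic energy in the gas phase. Next comes a different level in both functional and basis set: from B3LYP-D3(BJ)/def2-SVP to M06-2X/6-311+G(d,p)//B3LYP-D3(BJ)/def2-SVP the barrier, counted from the separated molecules, rises by 2.3 kcal/mol; both barriers are in electronic energy in the gas phase. The remaining level comes with the same basis set as the one before it: from B3LYP-D3(BJ)/def2-SVP to ωB97X-D/6-311+G(d,p)//B3LYP-D3(BJ)/def2-SVP the barrier, counted from the separated molecules, rises by 4.6 kcal/mol; both barriers are in electronic energy in the gas phase.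

Where, then, do the barriers themselves stand? In the calculation, one set of structures, the saddle point and the minima on both sides as optimised at B3LYP-D3(BJ)/def2-SVP, gives a barrier in electronic energy above the separated molecules in the gas phase of 20.4 kcal/mol at B3LYP-D3(BJ)/def2-SVP, 23.6 kcal/mol at B3LYP-D3(BJ)/def2-TZVP, 22.7 kcal/mol at M06-2X/6-311+G(d,p) and 25.0 kcal/mol at ωB97X-D/6-311+G(d,p).

How far apart in energy are the two sides of the drawn equation, the triazine and alkyne on the left, the new ring and dinitrogen on the right? The calculation starts with a reaction energy of -96.1 kcal/mol at B3LYP-D3(BJ)/def2-SVP in the gas phase, in electronic energy, between the separate, relaxed molecules of the two sides. Next stands a reaction energy of -94.9 kcal/mol at B3LYP-D3(BJ)/def2-TZVP//B3LYP-D3(BJ)/def2-SVP in the gas phase, in electronic energy, between the separate, relaxed molecules of the two sides. Then come a reaction energy of -97.4 kcal/mol at M06-2X/6-311+G(d,p)//B3LYP-D3(BJ)/def2-SVP in the gas phase, in electronic energy, between the separate, relaxed molecules of the two sides and a reaction energy of -97.7 kcal/mol at ωB97X-D/6-311+G(d,p)//B3LYP-D3(BJ)/def2-SVP in the gas phase, in electronic energy, between the separate, relaxed molecules of the two sides.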